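Let us start at the board with the two molecules as drawn. On one side stands the nitrile oxide `Br[C:1]#[N+:4][O-:5]`. A bromine sits on C1, C1 is triply bonded to N4, and N4 carries O5. N4 bears the formal positive charge and O5 the formal negative one, and O5 has no substituent at all. On the other side stands the trans alkene `CC(C)/[CH:7]=[CH:2]/C`. C2 carries a methyl group and one hydrogen, and C7 carries an isopropyl group and one hydrogen.

The two ends of the dipole are C1 and O5, and the two ends of the double bond are C2 and C7. That leaves us two ways to lay one across the other, from the same pair of molecules, and each way makes two new bonds.

On path 1 we write `Br[C:1]#[N+:4][O-:5].CC(C)/[CH:7]=[CH:2]/C>>CC(C)[C@@H:7]1[O:5][N:4]=[C:1](Br)[C@H:2]1C`. Here C1-C2 forms and O5-C7 forms, which puts the bromine-bearing carbon next to the methyl-bearing carbon and the oxygen on the isopropyl-bearing carbon. On path 2 we write `Br[C:1]#[N+:4][O-:5].CC(C)/[CH:7]=[CH:2]/C>>CC(C)[C@H:7]1[C:1](Br)=[N:4][O:5][C@@H:2]1C`. Here C1-C7 forms and O5-C2 forms, which puts the bromine-bearing carbon next to the isopropyl-bearing carbon and the oxygen on the methyl-bearing carbon.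

Both products contain a ring of five atoms: C1, N4, O5 and the two former alkene carbons. In both, the old double bond between C2 and C7 drops to a single bond, and C1 keeps its bromine and ends up doubly bonded to N4.

What could separate the two ways round? One would expect only a weak electronic bias between C2 and C7, with methyl and isopropyl releasing electron density in a similar way. The forecaster reasoned that the difference would come mainly from the size of the groups. The forecaster assumed that the bromine would make the carbon end of the dipole the encumbered one. The oxygen end should then be the slim partner. The branched isopropyl carbon should prefer to meet that oxygen end. Path 2 would force the bromine-bearing carbon onto the isopropyl-bearing carbon. The forecaster expected that path 1 would have the lower barrier.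

Now to the energies: here the level is ωB97M-V/def2-TZVP//B3LYP-D3(BJ)/def2-SVP in the gas phase, energies are told in electronic energy and a barrier is measured from the separated molecules, save where something else is named. The blind forecast that path 1 would have the lower barrier does not hold: the barrier in electronic energy above the separated molecules at ωB97M-V/def2-TZVP//B3LYP-D3(BJ)/def2-SVP in the gas phase on path 1, 11.2 kcal/mol, and that on path 2, 10.2 kcal/mol, are about the same.

Let us walk each path to its saddle point and mark the two new bonds on the board. At each saddle point the reacting atoms form a ring of five atoms. For the first drawing we mark C1-C2 at 2.28 Å and O5-C7 at 2.50 Å at the transition state of path 1. For the second we mark C1-C7 at 2.27 Å and O5-C2 at 2.47 Å at the transition state of path 2.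

Now we set the two barriers side by side: the barrier in electronic energy above the separated molecules at ωB97M-V/def2-TZVP//B3LYP-D3(BJ)/def2-SVP in the gas phase of path 2 and that of path 1 lie 1.0 kcal/mol apart, which counts as about the same. Path 2 and path 1 lie too close to name a winner.

What do the two saddle points look like, then? How far along the road does each one stand? The transition state is early in both paths. To follow the bonds we need a measure, and bond orders are Wiberg bond orders in the IAO basis, at B3LYP-D3(BJ)/def2-SVP. With that measure in hand, the two paths are about the same in the mean share of their change in bond order that the two forming bonds have made and the synchronicity, all at the transition state.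

Each path ends in its own ring of five atoms. For these two ends of the road, the reaction energy in electronic energy between the separate, relaxed molecules of the two sides at ωB97M-V/def2-TZVP//B3LYP-D3(BJ)/def2-SVP in the gas phase on path 1, -60.3 kcal/mol, and that on path 2, -60.7 kcal/mol, are about the same.

One last line on the board: the barrier in electronic energy above the separated molecules at B3LYP-D3(BJ)/def2-SVP in the gas phase on path 1, 5.7 kcal/mol, and that on path 2, 4.9 kcal/mol, are about the same.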